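How high is the barrier of this step, when one saddle point can be quoted with several different numbers?

Let us start with the drawing, `C[Si](C)(C)c1cc[c:6](-[c:4]2[n:2][o:3][c:5](=O)[o:8]2)s1>>C[Si](C)(C)c1cc[c:6]([N:2]=[C:4]=[O:8])s1.O=[C:5]=[O:3]`. The thiophene ring bears the trimethylsilyl group on one carbon next to sulfur. Through C6, the other carbon next to sulfur, it is joined to C4 of a five-membered ring. Within that ring C4 is bonded to N2 and O8, N2 is bonded to O3, and C5, which carries the exocyclic oxygen, sits between O3 and O8.

The step drawn here, read from left to right, is a loss of carbon dioxide from a dioxazolone to an isocyanate (the Lossen type).

Reading the two sides against each other, C6-N2 forms, and C6-C4, N2-O3 and C5-O8 break. O3 and C5 leave with the exocyclic oxygen as carbon dioxide, and C4 stays between N2 and O8 in the isocyanate.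

Before any calculation, what could be said from these structures alone? The forecaster reasoned that the barrier would depend mainly on the weak N2-O3 bond and on how well the migrating thiophene ring could bridge C4 and N2. The forecaster thought the electron-rich ring should migrate readily. The forecaster reasoned that a concerted migration should spare the step a free nitrene and should ease the barrier. The forecaster expected the products to lie below the reactant, since an oxygen-rich ring with a weak nitrogen-oxygen bond would be traded for very stable carbon dioxide and a conjugated isocyanate with two strong cumulated double bonds.

Now we need a convention for the energies: what follows is electronic energy at ωB97M-V/def2-TZVP on geometries from B3LYP-D3(BJ)/def2-SVP in the gas phase, with each barrier counted from the reactant at its lowest located minimum, wherever nothing else is named.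

How high is the saddle point, then? The calculation gives a 44.3 kcal/mol barrier at ωB97M-V/def2-TZVP//B3LYP-D3(BJ)/def2-SVP in the gas phase, in electronic energy, above the reactant at its lowest located minimum.

The blind forecast of 32.0 kcal/mol for the barrier in electronic energy above the reactant at its lowest located minimum at ωB97M-V/def2-TZVP//B3LYP-D3(BJ)/def2-SVP in the gas phase came out 12.3 kcal/mol too low.

That is one number for this saddle point, and the others come from changing one choice at a time. Take the level of theory and leave every structure alone: keeping the structures of the saddle point and of the minima on both sides as B3LYP-D3(BJ)/def2-SVP gave them, the barrier in electronic energy above the reactant at its lowest located minimum in the gas phase is 40.7 kcal/mol at B3LYP-D3(BJ)/def2-SVP, 46.2 kcal/mol at M06-2X/6-311+G(d,p), 45.6 kcal/mol at PBE0-D3(BJ)/def2-TZVP and 44.3 kcal/mol at ωB97M-V/def2-TZVP.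

Each of these can also be quoted as a shift from the level that supplied the geometries. For one of them, set against B3LYP-D3(BJ)/def2-SVP, M06-2X/6-311+G(d,p)//B3LYP-D3(BJ)/def2-SVP raises the barrier, counted from the reactant at its lowest located minimum, by 5.5 kcal/mol; both barriers are in electronic energy in the gas phase. For another, set against B3LYP-D3(BJ)/def2-SVP, PBE0-D3(BJ)/def2-TZVP//B3LYP-D3(BJ)/def2-SVP raises the barrier, counted from the reactant at its lowest located minimum, by 4.9 kcal/mol; both barriers are in electronic energy in the gas phase.

Last comes the surrounding medium, tried with two solvents and two continuum models. Start with one solvent: at B3LYP-D3(BJ)/def2-SVP, in electronic energy, a conductor-like polarizable continuum model of acetonitrile in place of the gas phase moves the barrier, counted from the reactant at its lowest located minimum, by 0.8 kcal/mol: the two values count as about the same. Its second model comes next: at B3LYP-D3(BJ)/def2-SVP, in electronic energy, the SMD (solvation model based on density) continuum model of acetonitrile in place of the gas phase moves the barrier, counted from the reactant at its lowest located minimum, by 0.9 kcal/mol: the two values count as about the same. Then we turn to the other solvent: at B3LYP-D3(BJ)/def2-SVP, in electronic energy, a conductor-like polarizable continuum model of toluene in place of the gas phase moves the barrier, counted from the reactant at its lowest located minimum, by 0.4 kcal/mol: the two values count as about the same. Its second model completes the set: at B3LYP-D3(BJ)/def2-SVP, in electronic energy, the SMD (solvation model based on density) continuum model of toluene in place of the gas phase moves the barrier, counted from the reactant at its lowest located minimum, by 0.5 kcal/mol: the two values count as about the same.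

Where does the step lead once the saddle point is passed?

The path ends with a reaction energy of -38.7 kcal/mol at ωB97M-V/def2-TZVP//B3LYP-D3(BJ)/def2-SVP in the gas phase, in electronic energy, between the minima at the two ends of the path.

The smaller basis gives a reaction energy of -43.9 kcal/mol at B3LYP-D3(BJ)/def2-SVP in the gas phase, in electronic energy, between the minima at the two ends of the path.

The calculation also holds a reaction energy of -35.7 kcal/mol at ωB97M-V/def2-TZVP//B3LYP-D3(BJ)/def2-SVP in the gas phase, in electronic energy, between the separate, relaxed molecules of the two sides.

The blind forecast of -57.0 kcal/mol for the reaction energy in electronic energy between the separate, relaxed molecules of the two sides at ωB97M-V/def2-TZVP//B3LYP-D3(BJ)/def2-SVP in the gas phase came out 21.3 kcal/mol too low.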